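Let us begin with the ring of atoms in which the bonds change, and read it off the reaction as drawn: `COC(=O)[C:1]1=[CH:9][CH:5]=[CH:6]C1.c1coc([CH:3]=[O:8])n1>>COC(=O)[C@@:1]12C[C@@H:6]([CH:5]=[CH:9]1)[O:8][C@@H:3]2c1ncco1`.

The step drawn here, read from left to right, is a hetero-Diels-Alder reaction of a diene with a heterodienophile.

On the left we have a five-membered carbon ring with an ester group on C1 and two double bonds, C1-C9 and C5-C6. Beside it stands an oxazole ring that carries the aldehyde group C3-O8. At the saddle point the reacting atoms form a ring of six atoms: C1, C9, C5, C6, O8 and C3. Going round it on the board, two bonds form, C1-C3 and C6-O8. C9-C5 rises to a double bond. C1-C9 drops to a single bond, C5-C6 drops to a single bond, and C3-O8 drops to a single bond. The methylene carbon of the starting ring ends up bridging C1 and C6 in the product. This saddle point is exo and s-trans: the carbonyl group on C1 has its oxygen on the side of its bond to C1 away from the double bond C1-C9.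

The saddle point and the minima on both sides come from optimisation at B3LYP-D3(BJ)/def2-SVP in the gas phase. Three other levels enter as single points on those structures. What do they do to the barrier of this step? Which way does each one shift it, and by how much? What is the barrier itself at each level?

Unless something else is named, barriers are counted from the separated molecules and given in electronic energy, in the gas phase, at B3LYP-D3(BJ)/def2-SVP.

We take the single points in turn, and the shifts come first. In the calculation, with B3LYP-D3(BJ)/def2-SVP as the reference, B3LYP/6-31G(d)//B3LYP-D3(BJ)/def2-SVP gives a barrier, counted from the separated molecules, that is 10.1 kcal/mol higher, in electronic energy in the gas phase. The second single point keeps the basis set of the first. Here, with B3LYP-D3(BJ)/def2-SVP as the reference, B3LYP-D3(BJ)/6-31G(d)//B3LYP-D3(BJ)/def2-SVP moves the barrier, counted from the separated molecules, by no more than 0.1 kcal/mol, in electronic energy in the gas phase: the two values count as about the same. The third single point keeps the basis set of the geometry's own level and changes the functional. For this one, with B3LYP-D3(BJ)/def2-SVP as the reference, ωB97X-D/def2-SVP//B3LYP-D3(BJ)/def2-SVP gives a barrier, counted from the separated molecules, that is 2.4 kcal/mol higher, in electronic energy in the gas phase.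

Now we write the barriers themselves on the board. As computed, level after level on the same structures (the saddle point and the minima on both sides, from B3LYP-D3(BJ)/def2-SVP), the barrier in electronic energy above the separated molecules in the gas phase reads 14.2 kcal/mol at B3LYP-D3(BJ)/def2-SVP, 24.3 kcal/mol at B3LYP/6-31G(d), 14.1 kcal/mol at B3LYP-D3(BJ)/6-31G(d) and 16.6 kcal/mol at ωB97X-D/def2-SVP.

What about the two ends of the step, the separate molecules on each side? The calculation starts us off with a reaction energy of -5.0 kcal/mol in electronic energy between the separate, relaxed molecules of the two sides at B3LYP-D3(BJ)/def2-SVP in the gas phase. Beneath it on the board goes a reaction energy of 4.3 kcal/mol in electronic energy between the separate, relaxed molecules of the two sides at B3LYP/6-31G(d)//B3LYP-D3(BJ)/def2-SVP in the gas phase. The next line holds a reaction energy of -5.0 kcal/mol in electronic energy between the separate, relaxed molecules of the two sides at B3LYP-D3(BJ)/6-31G(d)//B3LYP-D3(BJ)/def2-SVP in the gas phase. The final line holds a reaction energy of -11.1 kcal/mol in electronic energy between the separate, relaxed molecules of the two sides at ωB97X-D/def2-SVP//B3LYP-D3(BJ)/def2-SVP in the gas phase.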